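`N#CC[N:5]=[N+:9]=[N-:1].c1cc(C[C:4]#[CH:2])co1`

Notes to self on this step. N5 carries a methylene group, and that methylene bears the cyano group. N5 is joined to N9, and N9 to the terminal N1. On the other partner, C4 carries a methylene group linked to a furan ring, while C2 is the terminal alkyne carbon with its hydrogen. The whole step as drawn: `N#CC[N:5]=[N+:9]=[N-:1].c1cc(C[C:4]#[CH:2])co1>>N#CC[n:5]1[n:9][n:1][cH:2][c:4]1Cc1ccoc1`. The step drawn here, read from left to right, is a 1,3-dipolar cycloaddition of an azide to an alkyne. Two bonds form, N5-C4 and N1-C2. The product ring has five atoms, and the two methylene groups end up on neighbouring ring atoms.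

The forecaster reasoned that the cyanomethyl group should make the azide ends somewhat more electrophilic and speed the reaction slightly. It thought the methylene spacer would insulate the furan ring and leave the alkyne essentially unactivated. The forecaster pictured one concerted path on which both bonds would form and the azide would have to bend considerably. Contact between the two methylene groups near the forming N5-C4 bond was expected to add to the cost. The forecaster argued that trading a carbon-carbon triple bond and an azide for a ring with two new bonds would make the step exothermic.

The question now is how high the saddle point lies. For what follows, unless something else is named, barriers are counted from the separated molecules and given in electronic energy, in the gas phase, at ωB97M-V/def2-TZVP//B3LYP-D3(BJ)/def2-SVP. The calculation gives a barrier of 16.5 kcal/mol in electronic energy above the separated molecules at ωB97M-V/def2-TZVP//B3LYP-D3(BJ)/def2-SVP in the gas phase. The blind forecast of 24.0 kcal/mol for the barrier in electronic energy above the separated molecules at ωB97M-V/def2-TZVP//B3LYP-D3(BJ)/def2-SVP in the gas phase came out 7.5 kcal/mol too high.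

Now the kinds of energy. Zero-point energy is the first correction, and the barrier stands at a barrier of 17.4 kcal/mol in electronic energy with zero-point energy above the separated molecules at ωB97M-V/def2-TZVP//B3LYP-D3(BJ)/def2-SVP in the gas phase. The enthalpy of activation is the enthalpy of the saddle point minus that of the separated molecules, which brings in the thermal energy and a pressure-volume term. On this quantity, the barrier, counted from the separated molecules, moves by 0.4 kcal/mol when enthalpy takes the place of electronic energy at B3LYP-D3(BJ)/def2-SVP in the gas phase: the two values count as about the same. Free energy enters with a barrier of 30.5 kcal/mol in free energy (harmonic, 1 atm) above the separated molecules at ωB97M-V/def2-TZVP//B3LYP-D3(BJ)/def2-SVP in the gas phase. Treating the low modes after Grimme brings a barrier of 31.2 kcal/mol in free energy (low modes after Grimme, 1 atm) above the separated molecules at ωB97M-V/def2-TZVP//B3LYP-D3(BJ)/def2-SVP in the gas phase. The standard state comes last, and here the calculation shows a barrier of 28.6 kcal/mol in free energy (harmonic, 1 M) above the separated molecules at ωB97M-V/def2-TZVP//B3LYP-D3(BJ)/def2-SVP in the gas phase. Its counterpart is a barrier of 29.3 kcal/mol in free energy (low modes after Grimme, 1 M) above the separated molecules at ωB97M-V/def2-TZVP//B3LYP-D3(BJ)/def2-SVP in the gas phase.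

Turning to the level of theory, the barrier in electronic energy above the separated molecules in the gas phase, always with the saddle point and the minima on both sides as optimised at B3LYP-D3(BJ)/def2-SVP, comes to 9.7 kcal/mol at B3LYP-D3(BJ)/def2-SVP, 14.0 kcal/mol at M06-2X/6-31G(d), 19.3 kcal/mol at M06-2X/def2-TZVP, 18.5 kcal/mol at ωB97X-D/def2-TZVP and 16.5 kcal/mol at ωB97M-V/def2-TZVP. One shift at a time: set against B3LYP-D3(BJ)/def2-SVP, M06-2X/6-31G(d)//B3LYP-D3(BJ)/def2-SVP raises the barrier, counted from the separated molecules, by 4.3 kcal/mol; both barriers are in electronic energy in the gas phase. Next, set against B3LYP-D3(BJ)/def2-SVP, M06-2X/def2-TZVP//B3LYP-D3(BJ)/def2-SVP raises the barrier, counted from the separated molecules, by 9.6 kcal/mol; both barriers are in electronic energy in the gas phase. The third shift belongs to another functional: set against B3LYP-D3(BJ)/def2-SVP, ωB97X-D/def2-TZVP//B3LYP-D3(BJ)/def2-SVP raises the barrier, counted from the separated molecules, by 8.8 kcal/mol; both barriers are in electronic energy in the gas phase.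

Going from the gas phase to a conductor-like polarizable continuum model of acetonitrile at B3LYP-D3(BJ)/def2-SVP, in electronic energy, raises the barrier, counted from the separated molecules, by 2.3 kcal/mol, and going from the gas phase to the SMD (solvation model based on density) continuum model of acetonitrile at B3LYP-D3(BJ)/def2-SVP, in electronic energy, raises the barrier, counted from the separated molecules, by 1.1 kcal/mol. Going from the gas phase to a conductor-like polarizable continuum model of toluene at B3LYP-D3(BJ)/def2-SVP, in electronic energy, raises the barrier, counted from the separated molecules, by 1.4 kcal/mol, and going from the gas phase to the SMD (solvation model based on density) continuum model of toluene at B3LYP-D3(BJ)/def2-SVP, in electronic energy, moves the barrier, counted from the separated molecules, by 0.1 kcal/mol: the two values count as about the same.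

Last, where the step leads. The path closes with a -68.4 kcal/mol reaction energy in electronic energy between the minima at the two ends of the path at B3LYP-D3(BJ)/def2-SVP in the gas phase. The same path has a -68.7 kcal/mol reaction energy in electronic energy between the minima at the two ends of the path at ωB97M-V/def2-TZVP//B3LYP-D3(BJ)/def2-SVP in the gas phase. The step also carries a -77.7 kcal/mol reaction energy in electronic energy between the separate, relaxed molecules of the two sides at ωB97M-V/def2-TZVP//B3LYP-D3(BJ)/def2-SVP in the gas phase. The blind forecast of -61.0 kcal/mol for the reaction energy in electronic energy between the separate, relaxed molecules of the two sides at ωB97M-V/def2-TZVP//B3LYP-D3(BJ)/def2-SVP in the gas phase came out 16.7 kcal/mol too high.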